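`CC(C)/[N:6]=[CH:9]/[O:4][C:7](C)=O>>CC(C)[N:6]([C:7](C)=O)[CH:9]=[O:4]`

`C[C:7](=O)[O:4]/[CH:9]=[N:6]/c1cccc(C(F)(F)F)c1>>C[C:7](=O)[N:6](c1cccc(C(F)(F)F)c1)[CH:9]=[O:4]`

The two reactions drawn here belong to one class: read from left to right, each is a Mumm rearrangement.

One change between the two drawings: the group on N6. The isopropyl member has an isopropyl group there, bonded to N6 through its middle carbon, which also bears two methyl groups and a hydrogen. The 3-(trifluoromethyl)phenyl member has a benzene ring there, bonded to N6 through a ring carbon, with a trifluoromethyl group on the ring carbon meta to that attachment. Note for later: the changed group sits directly on N6, one of the reacting atoms.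

The rest of the drawing is identical in the two members. Each reactant is an open chain of four reacting atoms, N6, C9, O4 and C7. N6 is double-bonded to C9, and C9 bears one hydrogen and O4. O4 carries an acetyl group through C7, whose other substituents are a methyl group and a doubly bonded oxygen.

In both members, N6-C7 forms and O4-C7 breaks. C9-N6 drops to a single bond, and C9-O4 rises to a double bond. Each product has one nitrogen, N6, with three substituents: an acetyl group through C7, a formyl group through C9 with O4 as its carbonyl oxygen, and the group that differs between the members.

Every barrier below is an electronic energy at B3LYP-D3(BJ)/def2-SVP; the two barriers have the same kind of zero: the reactant at its lowest located minimum; at 1.0 kcal/mol or less a gap counts as too close to call; each structure is the one optimised in the gas phase, with the solvent model added by a single-point calculation.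

The isopropyl member comes to a barrier of 23.5 kcal/mol in the gas phase, the 3-(trifluoromethyl)phenyl member to one of 22.4 kcal/mol; the 3-(trifluoromethyl)phenyl member's is the lower by 1.1 kcal/mol.

The isopropyl member's barrier stands at 22.7 kcal/mol and the 3-(trifluoromethyl)phenyl member's at 22.2 kcal/mol in a conductor-like polarizable continuum model of acetonitrile: the two lie 0.5 kcal/mol apart, too close to call.

Going from the gas phase to the conductor-like model of acetonitrile, the barrier of the isopropyl member moves by -0.8 kcal/mol, that of the 3-(trifluoromethyl)phenyl member by -0.2 kcal/mol; the 3-(trifluoromethyl)phenyl member's barrier less the isopropyl member's makes a gap of -1.1 kcal/mol before the change and of -0.5 kcal/mol after, a move of 0.6 kcal/mol.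

For the 136 pairs counted in this class, which 109 reactions make up, by size, the median move is 0.7 kcal/mol for a barrier and 0.5 kcal/mol for a gap, and eight gaps of ten move by 1.0 kcal/mol or less; the order that is called in the gas phase, in 70 pairs, stands in the conductor-like model of acetonitrile in 51, is turned round in none and is too close to call in 19; the count takes in this pair too.

Where a further pair of the class comes in, take the gap in the gas phase as the estimate of the gap in the conductor-like model of acetonitrile, usually to within 1.0 kcal/mol; a single barrier moves further, though by less than twice as much: 0.7 kcal/mol in the median against 0.5 kcal/mol; none of these numbers says how accurate the continuum model is.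

For this pair the gap's move is 0.6 kcal/mol: within the 1.0 kcal/mol that covers eight cases of ten; and the order that is called in the gas phase cannot be called in the conductor-like model of acetonitrile.

How often such an estimate holds was counted on some computed cases of the class; for further cases it may hold less often.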